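The forecaster could see the structures, the bonds that change, the level, the medium and what was asked; it could see no number of the calculation. The reaction as drawn is `C[S@@+]([O-])(C[CH:9][NH2:7])=NS(=O)(=O)OC[C@H]1O[C@@H](n2cnc3c(N)ncnc32)[C@H](O)[C@@H]1O.C([CH:1]=[CH2:8])#N>>C[S@@+]([O-])(C[C@@H:9]([NH2:7])[CH2:8][CH:1]C#N)=NS(=O)(=O)OC[C@H]1O[C@@H](n2cnc3c(N)ncnc32)[C@H](O)[C@@H]1O`.

The change drawn is an addition of a carbon radical to an alkene that bears an acceptor group.

What do the structures show? In the substrate, C9 carries the radical and is joined to the amino nitrogen N7. In the acrylonitrile, C8 is the methylene end of the double bond, and C1 bears the cyano group. In the product, C9 is bonded to C8 and the radical sits on C1.

How well should the partners suit each other? The forecaster reasoned that the lone pair on N7 would make the radical at C9 strongly nucleophilic. It expected a good polar match with the electron-poor alkene, whose acceptor orbital should have a large coefficient at C8. The new radical should be stabilised by delocalisation into the cyano group. The forecaster concluded that the step should be clearly exothermic, with an early transition state.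

What should hold the barrier up? The forecaster reasoned that the stabilisation given by the amino group would be largely lost on addition. The electron-withdrawing sulfur centre should slightly reduce the nucleophilicity of C9. The forecaster also reasoned that in the gas phase the nitrile could bind to the amino group, the hydroxyl groups or the adenine ring. Some of that attraction should be given up in the attack geometry, and the forecaster thought this would add to the intrinsic barrier.

How long should the forming bond be? The forecaster thought an early transition state would leave it long, well beyond a normal single bond.

How high is the barrier? The origin of both energies and geometries is OrbMol v2 (a neural network potential). For this step, barriers count from the complex of both partners, in gas-phase electronic energy. The calculation arrives at a barrier that comes to 6.2 kcal/mol. The blind guess of 7.0 kcal/mol for the barrier was 0.8 kcal/mol too high. A single arrangement and conformer of the partners was followed, and a lower one may exist.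

What is the energy balance of the step? The two sides differ by a -18.1 kcal/mol reaction energy between the path's two minima.

What happens to the alkene bond? C8-C1 is drawn double in the reactant and falls to a single bond in the product. The optimised structures have C8-C1 of length 1.33 Å at the reactant end, C8-C1 measuring 1.37 Å at the saddle and C8-C1 measuring 1.49 Å at the path's product end.

And the bond to the amino nitrogen? It is drawn single on both sides. The computed geometries show C9-N7 measuring 1.38 Å at the start of the path, C9-N7 measuring 1.37 Å at the saddle point and C9-N7 measuring 1.46 Å at the end of the path.

The remaining question concerns the new bond. C9 and C8 are unbonded in the reactants and joined in the product. The computed geometries pair C9-C8 measuring 1.55 Å at the path's product end with a C9-C8 separation of 2.22 Å in the transition state. The guess of 2.35 Å for C9-C8 turned out 0.13 Å too long. The potential was trained to match ωB97M-V with def2-TZVPD. The drawing leaves out a hydrogen bond from a hydroxyl hydrogen of the substrate to a nitrile nitrogen of the acrylonitrile, present at the saddle point and at the end.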